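Drawing first: `CCC[C@:6]12[CH:1]=[CH:5][C@H:7]([CH2:8][CH2:3]1)[C:4](C#N)=[C:11]2C#N>>CCC[c:6]1[cH:1][cH:5][cH:7][c:4](C#N)[c:11]1C#N.[CH2:8]=[CH2:3]` The propyl group sits on C6, one bridgehead, and C7, the other bridgehead, carries one hydrogen. C11 stands next to C6 and C4 next to C7, and each of those two atoms carries a cyano group. C4-C11 is drawn double, and so is C1-C5. C3 and C8 make up the saturated two-carbon bridge, with C3 on C6 and C8 on C7.

Across the arrow, C6-C3 and C7-C8 break, and C8-C3 rises to a double bond as ethylene leaves. C6, C1, C5, C7, C4 and C11 stay behind as the arene ring.

As drawn, from left to right, this step is a retro-Diels-Alder loss of an alkene from a bicyclooctadiene to an arene.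

The forecaster reasoned that trading two sigma bonds for two pi bonds would cost energy on its own. It reasoned that closing the arene ring and releasing the bicyclic framework should slightly outweigh that cost. It expected the cyano groups to add some stabilisation in the product. The forecaster thought that sigma bond breaking must go far before the new ring helps. It reasoned that the forming ring should still help in the transition region.

Now to the height of the climb. What follows is electronic energy at ωB97M-V/def2-TZVP on geometries from B3LYP-D3(BJ)/def2-SVP in the gas phase wherever nothing else is named, with each barrier counted from the reactant at its lowest located minimum. The calculation gives a 34.4 kcal/mol barrier in electronic energy above the reactant at its lowest located minimum at ωB97M-V/def2-TZVP//B3LYP-D3(BJ)/def2-SVP in the gas phase. For this climb, the blind forecast of 37.0 kcal/mol for the barrier in electronic energy above the reactant at its lowest located minimum at ωB97M-V/def2-TZVP//B3LYP-D3(BJ)/def2-SVP in the gas phase lies 2.6 kcal/mol over the calculated value.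

Next, the kinds of energy. With zero-point energy included, the saddle point stands at a 31.8 kcal/mol barrier in electronic energy with zero-point energy above the reactant at its lowest located minimum at ωB97M-V/def2-TZVP//B3LYP-D3(BJ)/def2-SVP in the gas phase. Enthalpy comes in as a 32.2 kcal/mol barrier in enthalpy above the reactant at its lowest located minimum at ωB97M-V/def2-TZVP//B3LYP-D3(BJ)/def2-SVP in the gas phase. Free energy appears as a 31.5 kcal/mol barrier in free energy (harmonic, 1 atm) above the reactant at its lowest located minimum at ωB97M-V/def2-TZVP//B3LYP-D3(BJ)/def2-SVP in the gas phase, and the Grimme treatment of low modes gives a 31.5 kcal/mol barrier in free energy (low modes after Grimme, 1 atm) above the reactant at its lowest located minimum at ωB97M-V/def2-TZVP//B3LYP-D3(BJ)/def2-SVP in the gas phase.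

A standard state is the reference concentration or pressure at which each dissolved species has its free energy counted. Under the other standard state, the entries are a 31.5 kcal/mol barrier in free energy (harmonic, 1 M) above the reactant at its lowest located minimum at ωB97M-V/def2-TZVP//B3LYP-D3(BJ)/def2-SVP in the gas phase and a 31.5 kcal/mol barrier in free energy (low modes after Grimme, 1 M) above the reactant at its lowest located minimum at ωB97M-V/def2-TZVP//B3LYP-D3(BJ)/def2-SVP in the gas phase.

Now the same geometries at other levels: the barrier in electronic energy above the reactant at its lowest located minimum in the gas phase, always with the saddle point and the minima on both sides as optimised at B3LYP-D3(BJ)/def2-SVP, comes to 28.1 kcal/mol at B3LYP-D3(BJ)/def2-SVP, 28.8 kcal/mol at B3LYP/6-31G(d), 25.6 kcal/mol at B3LYP-D3(BJ)/def2-TZVP, 35.0 kcal/mol at ωB97X-D/6-311+G(d,p) and 34.4 kcal/mol at ωB97M-V/def2-TZVP. Each one can be set against the level of the geometry. To begin, set against B3LYP-D3(BJ)/def2-SVP, B3LYP/6-31G(d)//B3LYP-D3(BJ)/def2-SVP moves the barrier, counted from the reactant at its lowest located minimum, by 0.7 kcal/mol, which counts as about the same, both in electronic energy in the gas phase. Next, set against B3LYP-D3(BJ)/def2-SVP, B3LYP-D3(BJ)/def2-TZVP//B3LYP-D3(BJ)/def2-SVP lowers the barrier, counted from the reactant at its lowest located minimum, by 2.5 kcal/mol, both in electronic energy in the gas phase. Then set against B3LYP-D3(BJ)/def2-SVP, ωB97X-D/6-311+G(d,p)//B3LYP-D3(BJ)/def2-SVP raises the barrier, counted from the reactant at its lowest located minimum, by 6.9 kcal/mol, both in electronic energy in the gas phase.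

Continuum media come last: going from the gas phase to a conductor-like polarizable continuum model of acetonitrile at B3LYP-D3(BJ)/def2-SVP, in electronic energy, lowers the barrier, counted from the reactant at its lowest located minimum, by 1.1 kcal/mol, and going from the gas phase to the SMD (solvation model based on density) continuum model of acetonitrile at B3LYP-D3(BJ)/def2-SVP, in electronic energy, moves the barrier, counted from the reactant at its lowest located minimum, by 0.5 kcal/mol, which counts as about the same. For the other medium, going from the gas phase to a conductor-like polarizable continuum model of toluene at B3LYP-D3(BJ)/def2-SVP, in electronic energy, moves the barrier, counted from the reactant at its lowest located minimum, by 0.6 kcal/mol, which counts as about the same, and going from the gas phase to the SMD (solvation model based on density) continuum model of toluene at B3LYP-D3(BJ)/def2-SVP, in electronic energy, moves the barrier, counted from the reactant at its lowest located minimum, by 0.1 kcal/mol, which counts as about the same.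

Now where the step leads. The calculation has a reaction energy in electronic energy between the minima at the two ends of the path at B3LYP-D3(BJ)/def2-SVP in the gas phase that comes to -3.8 kcal/mol. Next stands a reaction energy in electronic energy between the minima at the two ends of the path at ωB97M-V/def2-TZVP//B3LYP-D3(BJ)/def2-SVP in the gas phase that comes to 0.5 kcal/mol. Then comes a reaction energy in electronic energy between the separate, relaxed molecules of the two sides at ωB97M-V/def2-TZVP//B3LYP-D3(BJ)/def2-SVP in the gas phase that comes to 3.9 kcal/mol. The blind forecast of -10.0 kcal/mol for the reaction energy in electronic energy between the separate, relaxed molecules of the two sides at ωB97M-V/def2-TZVP//B3LYP-D3(BJ)/def2-SVP in the gas phase lies 13.9 kcal/mol under the calculated value.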